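How high is the barrier of this step, given that one saddle point can be quoted as several numbers?

Start with the drawing, `C[C:1](=[CH2:5])[C:9](F)=[CH2:8].FC(F)[CH:2]=[O:3]>>C[C:1]1=[C:9](F)[CH2:8][O:3][C@@H:2](C(F)F)[CH2:5]1`, and look at the groups on the reacting atoms. In the diene, C1 carries a methyl group and the neighbouring C9 carries a fluorine, while C5 and C8 are the two methylene ends. In the aldehyde, C2 carries a difluoromethyl group and is double-bonded to O3. The new bonds C5-C2 and C8-O3 close a six-membered ring. C1-C9 rises to a double bond, and C2-O3, C5-C1 and C9-C8 each drop to a single bond.

As drawn, from left to right, this step is a hetero-Diels-Alder reaction of a diene with a heterodienophile.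

The forecaster reasoned that the difluoromethyl group would make C2 strongly electrophilic and speed the step. The methyl group on C1 should help the approach at C5. The forecaster thought that the fluorine on C9 would oppose this as C8 began to bind oxygen. The forecaster expected a decidedly exothermic step since two pi bonds would give way to two sigma bonds in a new ring. It reasoned that the strong carbonyl pi bond would make the gain smaller than with an all-carbon partner. The two fluorinated groups should temper that gain slightly.

One saddle point can be quoted as several different numbers, all correct, so we fix a convention. Unless the sentence names something else, read every energy as electronic energy at ωB97M-V/def2-TZVP on geometries from B3LYP-D3(BJ)/def2-SVP in the gas phase and every barrier as measured from the separated molecules. The calculation finds a barrier of 21.2 kcal/mol in electronic energy above the separated molecules at ωB97M-V/def2-TZVP//B3LYP-D3(BJ)/def2-SVP in the gas phase. Concerning its height, the blind forecast of 23.0 kcal/mol for the barrier in electronic energy above the separated molecules at ωB97M-V/def2-TZVP//B3LYP-D3(BJ)/def2-SVP in the gas phase proved 1.8 kcal/mol too high, which counts as a hit.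

Next we hold the geometries fixed and vary the level. The barrier in electronic energy above the separated molecules in the gas phase, always with the saddle point and the minima on both sides as optimised at B3LYP-D3(BJ)/def2-SVP, comes to 14.1 kcal/mol at B3LYP-D3(BJ)/def2-SVP, 16.5 kcal/mol at M06-2X/6-31G(d), 20.3 kcal/mol at ωB97X-D/6-311+G(d,p), 17.8 kcal/mol at ωB97X-D/def2-SVP and 21.2 kcal/mol at ωB97M-V/def2-TZVP. Now take the geometry's own level as the reference. In electronic energy in the gas phase, the change from B3LYP-D3(BJ)/def2-SVP to ωB97X-D/def2-SVP//B3LYP-D3(BJ)/def2-SVP raises the barrier, counted from the separated molecules, by 3.7 kcal/mol. Likewise, in electronic energy in the gas phase, the change from B3LYP-D3(BJ)/def2-SVP to M06-2X/6-31G(d)//B3LYP-D3(BJ)/def2-SVP raises the barrier, counted from the separated molecules, by 2.4 kcal/mol. Last among the levels, in electronic energy in the gas phase, the change from B3LYP-D3(BJ)/def2-SVP to ωB97X-D/6-311+G(d,p)//B3LYP-D3(BJ)/def2-SVP raises the barrier, counted from the separated molecules, by 6.2 kcal/mol.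

Solvent comes after that, with toluene to begin. At B3LYP-D3(BJ)/def2-SVP, in electronic energy, a conductor-like polarizable continuum model of toluene in place of the gas phase moves the barrier, counted from the separated molecules, by 0.1 kcal/mol: the two values count as about the same. The second model of toluene goes the same way: at B3LYP-D3(BJ)/def2-SVP, in electronic energy, the SMD (solvation model based on density) continuum model of toluene in place of the gas phase moves the barrier, counted from the separated molecules, by 0.2 kcal/mol: the two values count as about the same. Acetonitrile is the other medium. At B3LYP-D3(BJ)/def2-SVP, in electronic energy, a conductor-like polarizable continuum model of acetonitrile in place of the gas phase moves the barrier, counted from the separated molecules, by 0.2 kcal/mol: the two values count as about the same. Then at B3LYP-D3(BJ)/def2-SVP, in electronic energy, the SMD (solvation model based on density) continuum model of acetonitrile in place of the gas phase moves the barrier, counted from the separated molecules, by 0.3 kcal/mol: the two values count as about the same.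

Where does the step lead? It ends in a reaction energy that comes to -30.6 kcal/mol in electronic energy between the minima at the two ends of the path at ωB97M-V/def2-TZVP//B3LYP-D3(BJ)/def2-SVP in the gas phase. The geometry's own level gives a reaction energy that comes to -29.5 kcal/mol in electronic energy between the minima at the two ends of the path at B3LYP-D3(BJ)/def2-SVP in the gas phase. The step also comes with a reaction energy that comes to -32.9 kcal/mol in electronic energy between the separate, relaxed molecules of the two sides at ωB97M-V/def2-TZVP//B3LYP-D3(BJ)/def2-SVP in the gas phase. The blind forecast of -21.0 kcal/mol for the reaction energy in electronic energy between the separate, relaxed molecules of the two sides at ωB97M-V/def2-TZVP//B3LYP-D3(BJ)/def2-SVP in the gas phase proved 11.9 kcal/mol too high.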